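`CC(C)Sc1[s:8][c:3]([C:6](=[O:12])[O:5]CC)[c:7]([c:13]1[C:9]#N)-[c:1]1[c:10](cc(c[cH:4]1)O)[OH:2]`

The bond I follow is C7-C1, which joins the thiophene ring to the phenol ring. I draw the whole thing once: `CC(C)Sc1[s:8][c:3]([C:6](=[O:12])[O:5]CC)[c:7]([c:13]1[C:9]#N)-[c:1]1[c:10](cc(c[cH:4]1)O)[OH:2]`. No bond forms or breaks: this is the passage of two linked aromatic rings through one plane. I want the whole path, from start to end. A neural network potential named OrbMol v2 yielded energies and coordinates. I trace the thiophene ring first: C3, C7, C13, a carbon holding an isopropylthio group, and sulfur S8. I trace the phenol ring next: C1, C4, C10 and the ring carbons beyond them, with another hydroxy group opposite C1. Next to the axis, C13 bears a cyano group, C3 bears an acyl carbon, C4 bears a hydrogen and C10 bears a hydroxy group. I name the partners on those groups. C6 is the ester carbon, O12 its carbonyl oxygen, O5 its ethoxy oxygen. C9 is the nitrile carbon, O2 the hydroxyl oxygen on C10, H4 the ring hydrogen on C4. Going through the plane brings C3 past C4 and C13 past C10.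

The forecaster saw a hindered biaryl that was not severely locked, with the thiophene ring splaying its substituents outward and opening the gap to the neighbouring ring. The forecaster judged the meeting of C9 and O2 tight but tolerable, as both groups were narrow, the hydroxyl hydrogen could point away and the nitrile could bend outward. The ester was taken as the bulkier group, yet it faced only H4 and could rotate out of the thiophene plane at some cost in conjugation. That edge therefore looked the cheaper in terms of bulk. The start was pictured as strongly twisted but short of perpendicular, with the hydroxyl perhaps leaning towards O12 in a weak hydrogen bond that flattening would lose. Bond-angle bending and ring buckling were expected to absorb part of the strain, and the forecaster settled on a moderate barrier.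

Now I turn to the calculation and go through the frames in order. At the saddle point the twist about C7-C1 comes to 3°; it is about 60° in the first minimum and about 60° in the second minimum. The torsion angle C3-C7-C1-C10 measures 176° in the transition state. I keep the start and the end in view, drawn alike. In the first minimum C7-C1 is 1.48 Å, at the saddle point 1.50 Å, in the second minimum 1.48 Å. The angle C3-C7-C1 goes from 127° in the first minimum to 123° at the saddle and to 127° in the second minimum. I turn to the contacts on each edge. On the edge where C3 faces C4, the closest contact at the transition state is O12···H4 at 2.18 Å. Where C13 passes C10, C9···O2 closes to 2.46 Å in the transition structure. I watch the ester too, held to the thiophene ring at C3. A turn about C6-C3 comes with the motion. The potential mimics ωB97M-V with def2-TZVPD. Now I read the energies. Values are gas-phase electronic energy, counted from the starting minimum. The passage costs a barrier of 19.0 kcal/mol. The path was traced from a single starting conformer. The end minus the start is 0.5 kcal/mol, too little to call one the lower. Only this passage was computed, not the one that brings C3 past C10. I hold the forecast against these results. The guess for the barrier, 11.0 kcal/mol, came out 8.0 kcal/mol too low. The guess for the twist at the start, 62°, lay about 2° too wide.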